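`Cl/[CH:6]=[CH:9]/[CH:4]=[CH2:7].O=C1CCC[C:3](Cl)=[CH:5]1`

Two carbon-carbon bonds have to be made in this step, and none is broken outright. C7-C5 forms between the unsubstituted methylene end of the diene `[CH2:7]=[CH:4]/[CH:9]=[CH:6]/Cl` and the ring carbon next to the carbonyl group of `O=C1[CH:5]=[C:3](Cl)CCC1`. C6-C3 forms between the two carbons that each carry a chlorine. Within the diene, C7-C4 drops to a single bond and C9-C6 drops to a single bond, while C4-C9 rises to a double bond. In the enone, C5-C3 drops to a single bond. The product is `O=C1CCC[C@]2(Cl)[C@H](Cl)C=CC[C@H]12`. The reacting atoms form a ring of six at the transition state, and the approach is endo.

There is one saddle point, but how high is it, and does the answer depend on the kind of energy quoted? From which starting point is the climb counted?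

A convention is needed before any value is given: barriers are counted from the separated molecules; unless something else is named they are given in electronic energy, in the gas phase, at ωB97M-V/def2-TZVP//B3LYP-D3(BJ)/def2-SVP. Under this convention the calculation yields a barrier of 23.4 kcal/mol in electronic energy above the separated molecules at ωB97M-V/def2-TZVP//B3LYP-D3(BJ)/def2-SVP in the gas phase.

The kind of energy is varied next. Zero-point energy is the vibrational energy that a molecule keeps even in its lowest vibrational state. With this term included, the same saddle point stands at a barrier of 25.1 kcal/mol in electronic energy with zero-point energy above the separated molecules at ωB97M-V/def2-TZVP//B3LYP-D3(BJ)/def2-SVP in the gas phase. The thermal terms lead to a barrier of 24.2 kcal/mol in enthalpy above the separated molecules at ωB97M-V/def2-TZVP//B3LYP-D3(BJ)/def2-SVP in the gas phase. For the geometry level itself, going from electronic energy to enthalpy at B3LYP-D3(BJ)/def2-SVP in the gas phase moves the barrier, counted from the separated molecules, by 0.8 kcal/mol, which counts as about the same. The step to free energy is of another size: the computed value is a barrier of 39.0 kcal/mol in free energy (harmonic, 1 atm) above the separated molecules at ωB97M-V/def2-TZVP//B3LYP-D3(BJ)/def2-SVP in the gas phase. Treating the low modes differently gives a barrier of 39.6 kcal/mol in free energy (low modes after Grimme, 1 atm) above the separated molecules at ωB97M-V/def2-TZVP//B3LYP-D3(BJ)/def2-SVP in the gas phase. The standard state is a further choice, and with the harmonic treatment kept it leads to a barrier of 37.1 kcal/mol in free energy (harmonic, 1 M) above the separated molecules at ωB97M-V/def2-TZVP//B3LYP-D3(BJ)/def2-SVP in the gas phase. Both changes applied at once give a barrier of 37.7 kcal/mol in free energy (low modes after Grimme, 1 M) above the separated molecules at ωB97M-V/def2-TZVP//B3LYP-D3(BJ)/def2-SVP in the gas phase.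

The starting point of the count remains. What does the climb come to when the two partners are already in contact at its start? For that second starting point the optimised structures give a barrier of 27.0 kcal/mol in electronic energy above the complex of the two partners at ωB97M-V/def2-TZVP//B3LYP-D3(BJ)/def2-SVP in the gas phase. In free energy the corresponding figure is a barrier of 31.7 kcal/mol in free energy (harmonic, 1 M) above the complex of the two partners at ωB97M-V/def2-TZVP//B3LYP-D3(BJ)/def2-SVP in the gas phase. How far apart do the two zeros lie at the level of the geometries? There, counted from the complex of the two partners the barrier in electronic energy at B3LYP-D3(BJ)/def2-SVP in the gas phase is 5.9 kcal/mol higher than counted from the separated molecules. One caution: in a basis of this size each partner borrows the other's basis functions once the two are close, which lowers the complex and the transition state by a few kcal/mol against the separated molecules (basis-set superposition).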